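In `C[CH:5]([CH:4]=O)[C:2](O)(O)[OH:3]>>C[CH:5]=[C:2](O)O.O=[CH:4][OH:3]` the bond C4-O3 has to be made, and the bonds C5-C4 and C2-O3 have to be broken. A carbon-oxygen bond forms, a carbon-carbon bond breaks, a carbon-oxygen bond breaks and a carbon-carbon single bond becomes a double bond: this step and the other members of its class, steps that start from one molecule, taken from two public data sets and computed anew, share this pattern of bonds. Membership goes by the changing bonds and by which of them share an atom, not by what else the molecule bears; the largest member has 10 non-hydrogen atoms.

The reactant, `C[CH:5]([CH:4]=O)[C:2](O)(O)[OH:3]`, is a neutral open-chain aldehyde. Its central carbon, C5, carries one hydrogen, a methyl group, the formyl carbon C4 and the carbon C2. C4 bears one hydrogen and the carbonyl oxygen. C2 bears three hydroxyl groups and no hydrogen, and O3 is the oxygen of one of these hydroxyl groups. Three bonds separate O3 from C4 in the reactant, along the path through C2 and C5. At the saddle point the reacting atoms C2, C5, C4 and O3 form a ring of four atoms. The one molecule then gives two neutral molecules. C2-C5 rises to a double bond in `C[CH:5]=[C:2](O)O`, an alkene with two hydroxyl groups on C2 and with a methyl group and a hydrogen on C5. The other product, `O=[CH:4][OH:3]`, is formic acid, and it holds C4 alone of the four carbon atoms of the reactant. O3 is now the hydroxyl oxygen on C4, which also bears the carbonyl oxygen and one hydrogen.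

The geometries come from B3LYP-D3(BJ)/def2-SVP; the barriers, electronic energies in the gas phase, count from the minimum at the reactant end of the path. From M06-2X/def2-TZVP to ωB97M-V/def2-TZVP this step's barrier goes from 52.7 kcal/mol to 50.2 kcal/mol: by -2.5 kcal/mol. Eight of ten of the 343 steps of its class computed alike show a move between -3.1 kcal/mol and -0.5 kcal/mol, with a median of -2.2 kcal/mol: this step lies inside that span. For a next step of this class computed alike, add the class's median to its barrier at M06-2X/def2-TZVP and allow 1.7 kcal/mol either way for the barrier at ωB97M-V/def2-TZVP: the sum lay that near in eight of ten or more of the steps counted. With nothing added this step's barriers at M06-2X/def2-TZVP and at ωB97M-V/def2-TZVP lie 2.5 kcal/mol apart; adding the median gives 50.5 kcal/mol and leaves 0.3 kcal/mol: within the allowance. This step belongs to the 343 steps counted.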